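`COC(=O)[N:8]=[N+:9]=[N-:7].COC[CH:4]=[CH2:2]>>COC[C@@H:4]1[N:7]=[N:9][N:8](C(=O)OC)[CH2:2]1`

`COC(=O)[N:8]=[N+:9]=[N-:7].O=C[CH:4]=[CH2:2]>>COC(=O)[N:8]1[N:9]=[N:7][C@@H:4](C=O)[CH2:2]1`

Read from left to right, both reactions drawn here are of one class: each is a 1,3-dipolar cycloaddition of an azide to an alkene.

The methoxymethyl member and the formyl member start from the same azide, whose chain of three nitrogens runs N8, N9, N7. N8 carries a methyl ester group through its carbonyl carbon, N9 bears the formal positive charge, and N7, at the free end, bears the formal negative charge. The partner in each reaction is a terminal alkene with a C2-C4 double bond: C2 is an unsubstituted methylene end, and C4 bears one hydrogen and one group. Two bonds form in each reaction, N8-C2 and N7-C4, joining the ends of the azide chain to the two alkene carbons. C2-C4 drops to a single bond, and N8-N9 drops to a single bond. The one group that is changed sits on C4, an atom of a new bond: the methoxymethyl member has a methylene carrying a methoxy group there, the formyl member a carbon with a double bond to oxygen and one hydrogen. Each product is a five-membered ring of N8, N9, N7, C4 and C2, with a double bond between N9 and N7. The methyl ester group stays on N8, and C4 keeps its methoxymethyl or formyl group.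

Gaps of 1.0 kcal/mol or less are left uncalled; the geometries come from the gas phase for both media; the kind of energy and the level stay the same throughout: electronic energy, at B3LYP-D3(BJ)/def2-SVP; the two barriers have the same kind of zero: the separated molecules. In the gas phase the barrier is 13.4 kcal/mol for the methoxymethyl member and 11.2 kcal/mol for the formyl member, a gap of 2.2 kcal/mol with the formyl member as the lower. The methoxymethyl member comes to a barrier of 13.8 kcal/mol in a conductor-like polarizable continuum model of toluene, the formyl member to one of 12.0 kcal/mol; the formyl member's is the lower by 1.8 kcal/mol. The barriers move by +0.4 kcal/mol for the methoxymethyl member and by +0.8 kcal/mol for the formyl member between the gas phase and the conductor-like model of toluene; the gap, the formyl member's barrier less the methoxymethyl member's, goes from -2.2 kcal/mol to -1.8 kcal/mol: a move of 0.4 kcal/mol. With 490 pairs of 505 reactions of this class counted, 0.8 kcal/mol is the median size of a barrier's move and 0.3 kcal/mol that of a gap's; eight of ten gaps move by 0.6 kcal/mol or less; the order that is called in the gas phase, in 278 pairs, stands in the conductor-like model of toluene in 253, is turned round in none and is too close to call in 25; this pair is one of those counted. When a further pair of the class is taken up, what the gap is in the gas phase serves as the estimate in the conductor-like model of toluene, and eight of ten stay within 0.6 kcal/mol of that; a barrier by itself moves by 0.8 kcal/mol in the median, at least twice as far as a gap (0.3 kcal/mol); these numbers leave aside how near the continuum model comes to the truth. This pair's own move of the gap, 0.4 kcal/mol, lies within the 0.6 kcal/mol that covers eight cases of ten; the pair's order holds: the formyl member has the lower barrier in the gas phase and in the conductor-like model of toluene.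

How often such an estimate holds was counted on some computed cases of the class; for further cases it may hold less often.

Outside that comparison, on the same geometries, the more reliable ωB97M-V/def2-TZVP gives gas-phase barriers of 20.5 kcal/mol for the methoxymethyl member and 18.6 kcal/mol for the formyl member.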